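`C[C@:8]12[C@H](C(N)=O)C[C@H:1]([N:6]=[N:3]1)[N:7]=[N:9]2>>C[C:8]1=[N:3][N:6]=[CH:1]C[C@H]1C(N)=O.[N:7]#[N:9]`

`C[C@@:8]12CC[C@@H:1]([N:6]=[N:3]1)[N:7]=[N:9]2>>C[C:8]1=[N:3][N:6]=[CH:1]CC1.[N:7]#[N:9]`

One class holds both reactions shown: taken from left to right as drawn, either one is a retro-Diels-Alder loss of dinitrogen from the bridged adduct of an azine and an alkene or allene.

The single change between the two structures is one group: the carbamoyl member has a carbamoyl group on a ring carbon where the hydrogen member has a hydrogen. On the left-hand side of each reaction stands one bridged bicyclic molecule. Its bridgeheads are C1 and C8, the latter bearing a methyl group. Three bridges join them: N6 and N3 with a double bond between them, N7 and N9 with a double bond between them, and a chain of two carbons. On the right-hand side of each reaction stand a single six-membered ring and a molecule of dinitrogen. C8-N9 and N7-C1 are gone from the right-hand side. N9-N7 is the triple bond of the dinitrogen. C8-N3 rises to a double bond, and so does C1-N6, while N6-N3 drops to a single bond. The carbamoyl group stands on the chain carbon bonded to C8, which puts it next to an atom whose bonds change. A methylene carbon lies between that carbon and C1. On the right-hand side the group keeps this place, on the ring carbon bonded to C8.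

The four reaction energies are electronic energies, computed at B3LYP-D3(BJ)/def2-SVP; two reaction energies within 1.0 kcal/mol of each other are too close to call; otherwise the more negative one is named as the lower; in the solvent model no structure is relaxed again: reactants and products stand as optimised in the gas phase; both reaction energies are defined alike: the difference between the separate, relaxed molecules of the two sides, with the left-hand side subtracted.

The carbamoyl member has a reaction energy of -33.0 kcal/mol in the gas phase, the hydrogen member one of -32.3 kcal/mol, 0.7 kcal/mol from each other: no lower member is named.

The carbamoyl member's reaction energy in a conductor-like polarizable continuum model of acetonitrile amounts to -34.1 kcal/mol, the hydrogen member's to -32.8 kcal/mol; the two differ by 1.3 kcal/mol, with the carbamoyl member the lower.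

The difference, the hydrogen member's reaction energy less the carbamoyl member's, is what a formal exchange would cost or give: the hydrogen member's reaction forwards together with the carbamoyl member's backwards.

From the gas phase to the conductor-like model of acetonitrile, -1.1 kcal/mol is the shift of the carbamoyl member's reaction energy and -0.5 kcal/mol that of the hydrogen member's: the difference goes from +0.7 kcal/mol to +1.3 kcal/mol, a change of 0.6 kcal/mol.

The count for this class covers 416 pairs built from 385 reactions: a pair's difference changes by a median of 0.3 kcal/mol, against 2.4 kcal/mol for a reaction energy alone, both as sizes; in eight pairs out of ten the change is 0.7 kcal/mol or less; a lower member can be named in the gas phase in 191 pairs: in the conductor-like model of acetonitrile the same member is lower in 157, the other in none, and the call is too close in 34; the pairs counted for the class include this pair.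

If a pair is a new one of this class, carry the difference in the gas phase over unchanged; eight times out of ten the difference in the conductor-like model of acetonitrile lies within 0.7 kcal/mol of that; in 157 of the 191 ranked pairs the lower member stays the same; single reaction energies are shifted at least twice as much, 2.4 kcal/mol against 0.3 kcal/mol in the median; the 0.7 kcal/mol reflects how the differences scatter, not how accurate the continuum model is.

In this pair the difference changes by 0.6 kcal/mol, within the rule's 0.7 kcal/mol; the call is too close in the gas phase; in the conductor-like model of acetonitrile the lower reaction energy belongs to the carbamoyl member.

How often such an estimate holds was counted on some computed cases of the class; for further cases it may hold less often.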